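`C[C@@H:3](C(=O)C(F)(F)F)[c:5]1[n:9][o:7][c:8](=O)[o:6]1`

The forecaster's first thought on seeing the structures was of a ring that would shed carbon dioxide while C3 walked from C5 onto N9. An isocyanate should then appear directly.

What is drawn? The reactant is `C[C@@H:3](C(=O)C(F)(F)F)[c:5]1[n:9][o:7][c:8](=O)[o:6]1`. Its five-membered ring runs C5, N9, O7, C8, O6 and back to C5, and C8 also bears a carbonyl oxygen outside the ring. C3 is joined to C5 and carries a methyl group, a hydrogen and a trifluoroacetyl group. The products are the isocyanate `C[C@H:3]([N:9]=[C:5]=[O:6])C(=O)C(F)(F)F` and carbon dioxide `O=[C:8]=[O:7]`. To get there, C3-N9 forms; C3-C5 breaks, N9-O7 breaks and C8-O6 breaks. C5-O6 rises to a double bond, and O7-C8 rises to a double bond.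

What would a reader of the structures alone look for? The forecaster reasoned that a migrating carbon should donate electrons to N9 and that the trifluoroacetyl group would make C3 reluctant to do so. The methyl group was thought to compensate in part. The forecaster expected the barrier to be somewhat higher than for an unsubstituted alkyl ring. The forecaster judged the driving force to be large because carbon dioxide and an isocyanate would form. That driving force should place the transition state early, above all for the migration itself. The forecaster expected a C3-C5 bond still close to a single bond and a C3-N9 distance still long, with the whole geometry lying early between reactant and products.

How high is the climb? Energies are given in electronic energy with zero-point energy at B3LYP-D3(BJ)/def2-SVP in the gas phase, unless something else is named, and a barrier is counted from the reactant at its lowest located minimum. The step has to pass a 33.8 kcal/mol barrier in electronic energy with zero-point energy above the reactant at its lowest located minimum at B3LYP-D3(BJ)/def2-SVP in the gas phase. The blind forecast of 32.0 kcal/mol for the barrier in electronic energy with zero-point energy above the reactant at its lowest located minimum at B3LYP-D3(BJ)/def2-SVP in the gas phase lies 1.8 kcal/mol under the calculated value and counts as a hit. Across the whole step, the calculation arrives at a reaction energy in electronic energy with zero-point energy between the separate, relaxed molecules of the two sides at B3LYP-D3(BJ)/def2-SVP in the gas phase that comes to -45.0 kcal/mol.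

What marks the saddle point? It has a single imaginary frequency of 362i cm-1. The path runs in one stage.

How far has C3 let go of C5? The optimised structures have C3-C5 at 1.49 Å at the reactant end of the path, and then C3-C5 at 1.58 Å at the transition state. The forecast of 1.65 Å for C3-C5 is 0.07 Å longer than the calculated value and counts as a hit.

And how near has C3 come to N9? The path closes on C3-N9 at 1.43 Å at the product end of the path, and its saddle point holds C3-N9 at 2.22 Å at the transition state. The forecast of 2.25 Å for C3-N9 is 0.03 Å longer than the calculated value and counts as a hit.

What has happened in the ring meanwhile? Its two breaking bonds open with N9-O7 at 1.41 Å at the reactant end of the path and C8-O6 at 1.39 Å. The saddle point holds N9-O7 at 1.89 Å at the transition state and C8-O6 at 2.25 Å. Which motions carry the system across? N9-O7 makes up 46% of the stretching of the four forming and breaking bonds in the imaginary mode, and C8-O6 makes up 38% of the stretching of the four forming and breaking bonds in the imaginary mode. C3-N9 makes up 13% of the stretching of the four forming and breaking bonds in the imaginary mode, and C3-C5 makes up 3% of the stretching of the four forming and breaking bonds in the imaginary mode.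

How much bonding remains in the breaking bonds? The bond orders are of Wiberg's kind, in the IAO basis and the charges are IAO charges. The bond order of C8-O6 at the transition state, 0.14, is smaller than that of N9-O7, 0.38, and the bond order of N9-O7 at the transition state, 0.38, is smaller than that of C3-C5, 0.80. For the multiple bonds of the products, the saddle point has C5-O6 with a bond order of 1.55 at the transition state and O7-C8 with a bond order of 1.69.

How is the charge spread on the two ring oxygens? One oxygen has O6 with a charge of -0.30 e at the reactant end of the path beside O6 with a charge of -0.48 e at the transition state. The second has O7 with a charge of -0.21 e at the reactant end of the path beside O7 with a charge of -0.28 e at the transition state.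

Where, then, does the transition state stand between the two ends? C3-N9 stands at 12% of its change in bond order, and C3-C5 stands at 20% of its change in bond order. N9-O7 stands at 62% of its change in bond order, and C8-O6 stands at 86% of its change in bond order. Along the path N9-O7 changes before C3-C5. The step shows a synchronicity of 0.57 at the transition state. On average the four forming and breaking bonds stand at 45% of their change in bond order at the transition state. The blind forecast that the transition state would be early does not hold: the transition state is central.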